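In `C[C:8](=[O:4])[CH-:5][N+:1]#[C:3]C(F)(F)F>>C[c:8]1[o:4][c:3](C(F)(F)F)[n:1][cH:5]1`, a trifluoromethyl group sits on C3 and a methyl group on C8, the carbonyl carbon. As drawn, from left to right, this step is a ring closure of a C-acyl nitrile ylide to an oxazole. The reactant is an open chain with a formal charge on each of two neighbouring atoms. C3 is joined by a triple bond to N1, which bears the formal positive charge. N1 is bonded to C5, which carries one hydrogen and the formal negative charge. C5 is bonded to C8, and C8 bears a double bond to O4. The atoms at the two ends of this chain are C3 and O4, and the one new bond, C3-O4, joins them. The C8-O4 bond drops to a single bond, C5-C8 rises to a double bond, and the triple bond C3-N1 becomes a double bond. The product `C[c:8]1[cH:5][n:1][c:3](C(F)(F)F)[o:4]1` is neutral and holds a new five-membered ring, in which C3 now bears O4, N1 and the trifluoromethyl group. Gas phase, electronic energies, barriers from the reactant at its lowest located minimum; the geometries come from B3LYP-D3(BJ)/def2-SVP. 6.2 kcal/mol at M06-2X/def2-TZVP, 3.9 kcal/mol at ωB97M-V/def2-TZVP: this step's barrier moves by -2.3 kcal/mol between the two. For that change the class's median is -1.9 kcal/mol over 53 steps computed alike; eight of ten lie between -3.2 kcal/mol and -1.3 kcal/mol; this step lies inside that span. What carries over to a next step computed alike is the barrier at M06-2X/def2-TZVP plus the class's median, with an allowance of 1.3 kcal/mol, as an estimate of the barrier at ωB97M-V/def2-TZVP: eight of ten or more of the steps counted came within the allowance. Left as it stands, this step's 6.2 kcal/mol at M06-2X/def2-TZVP lies 2.3 kcal/mol from its barrier at ωB97M-V/def2-TZVP; the sum with the median, 4.3 kcal/mol, is 0.4 kcal/mol off, within the allowance. This step is itself among the 53 steps counted.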